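Two bonds have to be made in `[N-:1]=[N+:6]=[O:8].C/[CH:3]=[CH:9]/OC(F)(F)F>>C[C@@H:3]1[N:1]=[N:6][O:8][C@H:9]1OC(F)(F)F`: O8-C9 and N1-C3. As drawn, from left to right, this step is a 1,3-dipolar cycloaddition of nitrous oxide to an alkene. On the left stands nitrous oxide, a chain of three atoms with N6 in the middle and N1 and O8 at the ends. Double bonds are drawn from N6 to both ends, N1 carries a formal negative charge and N6 a formal positive charge. The second reactant is an open-chain alkene whose double bond joins C3 and C9. C3 bears a methyl group and one hydrogen; C9 bears one hydrogen and a trifluoromethoxy group, attached through its oxygen. The methyl group and the trifluoromethoxy group are drawn trans across that double bond. On the right stands one neutral molecule with a five-membered ring made up of C3, N1, N6, O8 and C9. Among the drawn bonds, none is gone outright: O8-N6 drops to a single bond, and C9-C3 drops to a single bond. The ring holds a double bond between N1 and N6, and the formal charges are gone from the drawing. C3 is a stereocentre bonded to N1, C9, the methyl group and hydrogen. C9 is a second stereocentre and carries two oxygen atoms, ring atom O8 and the oxygen of the trifluoromethoxy group. Reaction energies are differences between the separate, relaxed molecules of the two sides; the energies are electronic, in the gas phase; both levels are run on one set of geometries, from B3LYP-D3(BJ)/def2-SVP. This step's reaction energy reads -7.2 kcal/mol at B3LYP/def2-SVP and -11.6 kcal/mol at B3LYP-D3(BJ)/def2-SVP, a shift of -4.4 kcal/mol. Among the 284 steps counted for this class, the median shift is -5.0 kcal/mol, with eight of ten between -6.1 kcal/mol and -4.0 kcal/mol; this step is among those counted and lies inside that span. For a further step in this class, take 5.0 kcal/mol off its reaction energy at B3LYP/def2-SVP to estimate the one at B3LYP-D3(BJ)/def2-SVP; 1.1 kcal/mol is the margin (how far that span reaches from its median); the margin tells how well the one level can stand in for the other in this class, not how accurate either is. On this step: -7.2 kcal/mol less 5.0 kcal/mol gives -12.2 kcal/mol; at B3LYP-D3(BJ)/def2-SVP the calculation gives -11.6 kcal/mol; the difference, 0.6 kcal/mol, is inside the margin; taken over unchanged, the value at B3LYP/def2-SVP would lie 4.4 kcal/mol from the one at B3LYP-D3(BJ)/def2-SVP.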